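`COC(=O)[CH:1]=[N+:5]=[N-:6].C[C:7]#[C:8]c1ccccn1`

C1 carries a hydrogen and an ester group and is bonded to N5, which leads on to the terminal N6. In the other molecule, C7 bears a methyl group, C8 bears a pyridine ring through the carbon next to the ring nitrogen, and C7 and C8 share a triple bond. The reaction as drawn is `COC(=O)[CH:1]=[N+:5]=[N-:6].C[C:7]#[C:8]c1ccccn1>>COC(=O)[C@@H:1]1[N:5]=[N:6][C:7](C)=[C:8]1c1ccccn1`.

The step drawn here, read from left to right, is a 1,3-dipolar cycloaddition of a diazo compound to an alkyne.

What must change? Two bonds form, C1-C8 and N6-C7, and the product holds a five-membered ring of C1, N5, N6, C7 and C8. C1 ends up with four neighbours: the ester group, the hydrogen, N5 and C8.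

How hard should the addition be? The forecaster reasoned that an alkyne with a group on each end would be harder to approach than a terminal one. It reasoned that the alkyne would give up its linear shape only in part at the transition state. A barrier above that of a simple activated alkene was therefore expected.

How much energy should the step release? The forecaster reasoned that two new sigma bonds would replace one pi bond of the alkyne and the cumulated pi system of the diazo group. It thought the new ring double bond would gain conjugation with the pyridine ring. The ester should lose its conjugation with C1 in the product. The forecaster expected the new sigma bonds to outweigh this loss.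

How high is the saddle point? The setting, unless another is named: electronic energy, ωB97M-V/def2-TZVP//B3LYP-D3(BJ)/def2-SVP, the gas phase, with a barrier measured from the separated molecules. The saddle point presents a barrier of 18.5 kcal/mol in electronic energy above the separated molecules at ωB97M-V/def2-TZVP//B3LYP-D3(BJ)/def2-SVP in the gas phase. The blind forecast of 19.0 kcal/mol for the barrier in electronic energy above the separated molecules at ωB97M-V/def2-TZVP//B3LYP-D3(BJ)/def2-SVP in the gas phase lies 0.5 kcal/mol over the calculated value and counts as a hit.

What does that number become in other kinds of energy? Zero-point energy comes first, with a barrier of 19.4 kcal/mol in electronic energy with zero-point energy above the separated molecules at ωB97M-V/def2-TZVP//B3LYP-D3(BJ)/def2-SVP in the gas phase. Enthalpy comes next, as a barrier of 19.0 kcal/mol in enthalpy above the separated molecules at ωB97M-V/def2-TZVP//B3LYP-D3(BJ)/def2-SVP in the gas phase.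

The quantity of activation that enters the rate constant is the gap between the saddle point and the starting molecules at a given temperature and standard state. The calculation brings a barrier of 32.7 kcal/mol in free energy (harmonic, 1 atm) above the separated molecules at ωB97M-V/def2-TZVP//B3LYP-D3(BJ)/def2-SVP in the gas phase. The treatment of the low modes then yields a barrier of 33.5 kcal/mol in free energy (low modes after Grimme, 1 atm) above the separated molecules at ωB97M-V/def2-TZVP//B3LYP-D3(BJ)/def2-SVP in the gas phase. The standard state is the final choice, with a barrier of 30.8 kcal/mol in free energy (harmonic, 1 M) above the separated molecules at ωB97M-V/def2-TZVP//B3LYP-D3(BJ)/def2-SVP in the gas phase beside a barrier of 31.6 kcal/mol in free energy (low modes after Grimme, 1 M) above the separated molecules at ωB97M-V/def2-TZVP//B3LYP-D3(BJ)/def2-SVP in the gas phase.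

Where does the step lead? The step delivers a -50.3 kcal/mol reaction energy in electronic energy between the separate, relaxed molecules of the two sides at ωB97M-V/def2-TZVP//B3LYP-D3(BJ)/def2-SVP in the gas phase. The blind forecast of -42.0 kcal/mol for the reaction energy in electronic energy between the separate, relaxed molecules of the two sides at ωB97M-V/def2-TZVP//B3LYP-D3(BJ)/def2-SVP in the gas phase lies 8.3 kcal/mol over the calculated value. The path shows a -44.0 kcal/mol reaction energy in electronic energy between the minima at the two ends of the path at ωB97M-V/def2-TZVP//B3LYP-D3(BJ)/def2-SVP in the gas phase. The same minima show a -39.3 kcal/mol reaction energy in electronic energy between the minima at the two ends of the path at B3LYP-D3(BJ)/def2-SVP in the gas phase.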